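`CCC[C:4](=[C:8]=[O:1])[C:10](C)=[O:7].C[C:9]#[CH:5]>>CCC[c:4]1[c:8](=[O:1])[cH:5][c:9](C)[o:7][c:10]1C`

`COC[C:4](=[C:8]=[O:1])[C:10](C)=[O:7].C[C:9]#[CH:5]>>COC[c:4]1[c:8](=[O:1])[cH:5][c:9](C)[o:7][c:10]1C`

Each of the two reactions drawn here, read from left to right, is a [4+2] cycloaddition of an alpha-oxoketene with an alkyne to a 4H-pyran-4-one.

The single change between the two structures is the group on C4: the propyl member carries a propyl group there, the methoxymethyl member a methoxymethyl group. All other atoms are drawn alike. In each member one reactant is a ketene, with C4 doubly bonded to C8 and C8 doubly bonded to O1. C4 also bears an acetyl group, whose carbonyl carbon is C10 and whose carbonyl oxygen is O7. The other reactant is an alkyne with the triple bond C9-C5, a methyl group on C9 and a hydrogen on C5. Two bonds form, O7-C9 and C8-C5, and no bond comes apart entirely. C10-C4 rises to a double bond, O7-C10 drops to a single bond, C4-C8 drops to a single bond, and C9-C5 becomes a double bond. C4 keeps its neighbours and stands next to C8, an atom that gains a bond, so the changed group sits one atom away from a new bond. Each product has a six-membered ring of five carbons and one oxygen, with a carbonyl group on the ring and a methyl group on each carbon flanking the ring oxygen.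

The level B3LYP-D3(BJ)/def2-SVP and the gas phase apply to every barrier here; both kinds of energy are computed on one set of geometries, optimised at B3LYP-D3(BJ)/def2-SVP, with the harmonic frequencies from there; the zero of both barriers is the separated molecules; at 1.0 kcal/mol or less a gap counts as too close to call; 298.15 K and 1 atm, ideal gas, are the conditions of the free energies; from two separated molecules a barrier in free energy also counts the free motion that is lost when the two move as one at the saddle point, which the electronic energy leaves out.

In electronic energy one finds a barrier of 16.2 kcal/mol for the propyl member and of 13.4 kcal/mol for the methoxymethyl member: the two lie 2.8 kcal/mol apart, and the methoxymethyl member has the lower barrier.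

The barriers in free energy are 29.3 kcal/mol for the propyl member and 26.4 kcal/mol for the methoxymethyl member; between the two lies a gap of 2.9 kcal/mol, the methoxymethyl member being the lower.

Going from electronic energy to free energy, the barrier of the propyl member moves by +13.1 kcal/mol, that of the methoxymethyl member by +13.0 kcal/mol: the gap (the methoxymethyl member's barrier less the propyl member's) goes from -2.8 kcal/mol to -2.9 kcal/mol and so moves by 0.1 kcal/mol.

For the 299 pairs counted in this class, which 216 reactions make up, a barrier's move has a median size of 12.7 kcal/mol, a gap's move one of 0.5 kcal/mol, and eight of ten gaps move by no more than 0.8 kcal/mol; among the 196 pairs with a called gap in electronic energy the order is the same in free energy for 170, the other way round for none and too close to call for 26; this pair is one of those counted.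

Should a further pair of this class come up, the estimate of the gap in free energy is the gap in electronic energy, to within 0.8 kcal/mol in eight cases of ten; a single barrier is another matter: its median move, 12.7 kcal/mol, is at least twice the gap's, 0.5 kcal/mol; these numbers leave aside how near the harmonic treatment comes to the truth.

Worked on this pair: a move of 0.1 kcal/mol, within the allowance of 0.8 kcal/mol; and the order stands: the lower barrier is the methoxymethyl member's in electronic energy and in free energy.

How often such an estimate holds was counted on some computed cases of the class; for further cases it may hold less often.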